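How far along its path does the saddle point of this ring closure lie, and does this step go with the others of its class?

Let us begin with what the drawing itself offers, the groups at the atoms that react: `CN(C)[C:1]([N-:9][N+:8]#[C:2]C)=[O:7]>>CN(C)[c:1]1[n:9][n:8][c:2](C)[o:7]1`. On the left, C1 carries a dimethylamino group, whose nitrogen is joined to two methyl groups. C1 also holds O7 by a double bond and N9 by a single bond. N9 bears the formal negative charge, and its neighbour N8 bears the formal positive charge. N8 is tied to C2 by a triple bond, and C2 carries one methyl group. So the reactant is an open chain, neutral overall, running from O7 through C1, N9 and N8 to C2, with the dimethylamino group on the carbonyl carbon and a methyl group on the carbon at the other end.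

On the right stand the same atoms in a ring of five: O7, C1, N9, N8 and C2. The formal charges are gone. The methyl group is still on C2, and the dimethylamino group is still on C1. Each of the two ring carbons bears one substituent, and O7, N8 and N9 are the ring's other three atoms.

The step drawn here, read from left to right, is a ring closure of an N-acyl nitrile imine to a 1,3,4-oxadiazole.

Now the bonds. O7 and C2 are the two ends of the chain, and they are the atoms that meet. C2-O7 forms, and it is the one new bond of the step, which closes the ring. Nothing drawn on the left breaks outright: each of the other bonds that change keeps its two atoms. C1-O7 drops to a single bond. C2-N8 goes from the triple bond on the left to the double bond that the ring shows when its bonds are written out. N9-C1 rises to a double bond in that same writing. O7 thus ends with a single bond to each of its two carbons, and N8 stays bonded to N9. The dimethylamino nitrogen on C1 and the methyl carbon on C2 keep their bonds, and the step belongs to a single molecule, with one species on each side.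

A bond's progress is the share made of its change in Wiberg bond order from end to end of the path; the energies, electronic, in the gas phase, at B3LYP-D3(BJ)/def2-SVP, count from the minimum at the reactant end of the path. The barrier comes to 8.9 kcal/mol, the reaction energy to -23.1 kcal/mol. At the saddle point C2-O7 measures 2.24 Å (bond order 0.22). The 44 steps of its class, computed alike, have a median of 16% for how far the forming bond has come at the saddle point, and eight of ten lie between 16% and 17%; here it is 19%: this step lies over the upper end of that span. Halved at the median of their reaction energies, -31.9 kcal/mol, these steps show a median of 16% at the saddle points of the more downhill half and of 17% in the other half: within a point of each other: in this class the two halves do not part; this step is of the less downhill half. Three classes computed alike, in the order of their median reaction energies, each with that median and with the median of how far the bonds have come at its saddle points: this step's own class, 44 steps: -31.9 kcal/mol, 16%; 43 steps of the kind a [2,3]-sigmatropic rearrangement of an allylic sulfoxide or selenoxide (the Mislow-Evans type): -10.6 kcal/mol, 45%; 40 steps of the kind an uncatalysed transfer of two hydrogens from an alcohol to a carbonyl group: +5.8 kcal/mol, 51%. Within one point of the median of this step's class: there lie eight of ten or more of its steps, and so much a next step of the class has to allow for. With the geometries unchanged, a better level, ωB97M-V/def2-TZVP, gives this step a reaction energy of -32.1 kcal/mol. At ωB97M-V/def2-TZVP the median reaction energy for this step's class would be about -41 kcal/mol in place of -31.9 kcal/mol. At ωB97M-V/def2-TZVP the median reaction energy for the [2,3]-sigmatropic rearrangement of an allylic sulfoxide or selenoxide would be about -2 kcal/mol in place of -10.6 kcal/mol. By experiment, the equilibrium between an allylic sulfoxide and its sulfenate usually lies on the side of the sulfoxide.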